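`C[N:8]1[CH2:9][C@@H:4](C(F)(F)F)[C:3]1=O>>C[N:8]=[C:3]=O.FC(F)(F)[CH:4]=[CH2:9]`

`C[C@H:4]1[CH2:9][N:8](C)[C:3]1=O>>C[CH:4]=[CH2:9].C[N:8]=[C:3]=O`

As drawn, from left to right, either reaction is a [2+2] cycloreversion of a beta-lactam to an alkene and an isocyanate.

In both the trifluoromethyl member and the methyl member, the reactant holds a four-membered ring with the same sequence of atoms: the nitrogen N8, the methylene carbon C9, the ring carbon C4 and the carbonyl carbon C3, which closes back onto N8. N8 carries a methyl group in both molecules, and C3 carries the carbonyl oxygen, so each reactant is an amide held inside a ring. Both reactions open this ring at two opposite edges: C4-C3 breaks and C9-N8 breaks. The other two ring bonds stay in place: C4-C9 rises to a double bond, and N8-C3 rises to a double bond. The one group that differs is the substituent on C4, a trifluoromethyl group in the trifluoromethyl member and a methyl group in the methyl member. This group sits directly on a reacting atom, the ring carbon that loses its bond to C3, and it stays attached to C4. The fragment holding N8, C3 and the oxygen is methyl isocyanate in both reactions. The fragment holding C4 and C9 is an alkene: it bears the trifluoromethyl group on C4 in the trifluoromethyl member, and it is propene in the methyl member.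

The barriers are given in electronic energy, all of them at B3LYP-D3(BJ)/def2-SVP; the geometries come from the gas phase for both media; the zero of both barriers is the reactant at its lowest located minimum; at 1.0 kcal/mol or less a gap counts as too close to call. In the gas phase the barrier is 58.9 kcal/mol for the trifluoromethyl member and 58.1 kcal/mol for the methyl member; with 0.8 kcal/mol between the two, the barriers are too close to call. The trifluoromethyl member's barrier stands at 60.8 kcal/mol and the methyl member's at 57.7 kcal/mol in a conductor-like polarizable continuum model of acetonitrile, a gap of 3.1 kcal/mol with the methyl member as the lower. Going from the gas phase to the conductor-like model of acetonitrile, the barrier of the trifluoromethyl member moves by +1.9 kcal/mol, that of the methyl member by -0.4 kcal/mol: the gap (the methyl member's barrier less the trifluoromethyl member's) goes from -0.8 kcal/mol to -3.1 kcal/mol and so moves by 2.3 kcal/mol. For the 41 pairs counted in this class, which 32 reactions make up, by size, the median move is 0.7 kcal/mol for a barrier and 0.9 kcal/mol for a gap, and eight gaps of ten move by 1.3 kcal/mol or less; the order that is called in the gas phase, in 12 pairs, stands in the conductor-like model of acetonitrile in 12, is turned round in none and is too close to call in none; the class's count takes in this pair too. For a further pair of this class, take the gap in the gas phase as the estimate of the gap in the conductor-like model of acetonitrile, usually to within 1.3 kcal/mol; a barrier by itself moves by 0.7 kcal/mol in the median, no further than a gap (0.9 kcal/mol); the 1.3 kcal/mol comes from the spread of the gaps' moves and says nothing of the error of the continuum model. This pair's gap moves by 2.3 kcal/mol, beyond the allowance of 1.3 kcal/mol; in the gas phase the two are too close to call; in the conductor-like model of acetonitrile the methyl member has the lower barrier.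

How often such an estimate holds was counted on some computed cases of the class; for further cases it may hold less often.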